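Notes to self on the chlorodiene plus bromoquinone cycloaddition, exo path. What the forecaster could see: the drawn structures, the list of bonds that change, the level and the medium. What it could not see: any computed number, whether energy, length or bond order.

The structures come before anything else. To fix the names, partner A is `[CH2:9]=[CH:5]/[CH:1]=[CH:8]\Cl`, which bears C1, C5, C8 and C9, and partner B is `O=C1C=CC(=O)[C:3](Br)=[CH:7]1`, which bears C3 and C7. Partner A is a chain of four carbons running C8, C1, C5, C9, with chlorine on C8 and a plain methylene end at C9. Partner B is a six-membered ring with two carbonyl groups, and bromine stands on C3 next to C7, which carries a hydrogen. The whole change is `Cl/[CH:8]=[CH:1]\[CH:5]=[CH2:9].O=C1C=CC(=O)[CH:7]=[C:3]1Br>>O=C1C=CC(=O)[C@@H:7]2[CH2:9][CH:5]=[CH:1][C@H:8](Cl)[C@:3]12Br`. Two new bonds are drawn: C9-C7 forms and C8-C3 forms. In the drawn product C5-C1 rises to a double bond. C9-C5 drops to a single bond, C1-C8 drops to a single bond, and C7-C3 drops to a single bond. The reacting atoms make a ring of six at the saddle point, and the arrangement is exo.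

Now the forecast, in brief. The forecaster reasoned that the two carbonyl groups and the bromine would make partner B the electron-accepting side, so that partner A would act as the nucleophile. It reasoned that C9 and C7 carry no substituent and should meet easily. The forecaster thought C7 would be the carbon of partner B that attracts electrons best, so it expected C9-C7 to be fairly short at the transition state. At the other end the forecaster argued that chlorine on C8 and bromine on C3 would get in each other's way, so it expected C8-C3 to stay long. For the barrier it expected a middling value, which the two halogens should push somewhat above that of an unsubstituted pairing. The transition state was expected to come early on the path, with both forming bonds still long.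

On to the calculation, geometry first. As for the course of the path, the path runs in one stage, and the saddle point carries a single imaginary frequency of 483i cm-1. The optimised saddle point has a C9-C7 distance of 2.14 Å at the transition state. On this methylene end: the forecast of 2.10 Å for C9-C7 came out 0.04 Å too short, which counts as a hit. At the halogen-bearing end the structure shows a C8-C3 distance of 2.37 Å. The forecast of 2.55 Å for C8-C3 came out 0.18 Å too long. For reference, the finished bonds are a C9-C7 distance of 1.53 Å at the product end of the path and a C8-C3 distance of 1.54 Å. Within the imaginary mode, of the stretching of the two forming bonds in the imaginary mode, C9-C7 makes up 48%.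

Next question: which way do electrons move between the partners? A convention before the numbers: charges are IAO charges and bond orders are Wiberg bond orders in the IAO basis, at B3LYP-D3(BJ)/def2-SVP. On the frontier orbitals, the gap from the HOMO of partner B to the LUMO of partner A at B3LYP-D3(BJ)/def2-SVP, 6.4 eV, is larger than the gap from the HOMO of partner A to the LUMO of partner B at B3LYP-D3(BJ)/def2-SVP, 2.5 eV. At the saddle point partner A has given up 0.17 e of charge at the transition state.

Then how far along the bonds are. For the first of the forming bonds, C9-C7 has covered 42% of the way to its product bond order at the transition state, and for the second, C8-C3 has covered 30% of the way to its product bond order. Averaged, the two forming bonds have made 36% of their change in bond order on average. The bonds of the old pi system sit at a bond order of 1.42 for C9-C5, a bond order of 1.44 for C1-C8 and a bond order of 1.38 for C7-C3, and the one in the middle of partner A has a bond order of 1.43 for C5-C1. Regarding the position of the saddle point on the path, the blind forecast that the transition state would be early holds: this is an early transition state.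

Energies come at the end of these notes. The convention: unless something else is named, an energy here is an electronic energy at ωB97M-V/def2-TZVP on geometries from B3LYP-D3(BJ)/def2-SVP in the gas phase, and a barrier is counted from the separated molecules. The step as a whole comes with a -42.4 kcal/mol reaction energy in electronic energy between the separate, relaxed molecules of the two sides at ωB97M-V/def2-TZVP//B3LYP-D3(BJ)/def2-SVP in the gas phase. A continuum check on the medium: going from the gas phase to the SMD (solvation model based on density) continuum model of acetonitrile at B3LYP-D3(BJ)/def2-SVP, in electronic energy, moves the barrier, counted from the separated molecules, by 0.7 kcal/mol, which counts as about the same. Other functionals on the same geometry give an 18.7 kcal/mol barrier in electronic energy above the separated molecules at PBE0-D3(BJ)/def2-TZVP//B3LYP-D3(BJ)/def2-SVP in the gas phase and a 23.4 kcal/mol barrier in electronic energy above the separated molecules at M06-2X/def2-TZVP//B3LYP-D3(BJ)/def2-SVP in the gas phase. The reference value for these notes is a 23.6 kcal/mol barrier in electronic energy above the separated molecules at ωB97M-V/def2-TZVP//B3LYP-D3(BJ)/def2-SVP in the gas phase. Against that number, the blind forecast of 16.5 kcal/mol for the barrier in electronic energy above the separated molecules at ωB97M-V/def2-TZVP//B3LYP-D3(BJ)/def2-SVP in the gas phase came out 7.1 kcal/mol too low.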